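Which bonds have to be made and broken in `CO[C:7]1=[CH:2][C:4](=O)[C@@H:1]1C>>CO/[C:7]([CH:2]=[C:4]=O)=[CH:1]/C`? Read the two sides atom by atom and you will find that C4-C1 breaks, and that no bond forms between atoms that were apart. The other three changes are changes of order: C4-C2 rises to a double bond, C7-C1 rises to a double bond, and C2-C7 drops to a single bond.

What are you starting from? The reactant is a four-membered ring of carbon atoms, a cyclobutenone: C7, C2, C4 and C1 in that order, with C1 joined back to C7. C7 carries a methoxy group and shares the ring's double bond with C2, which bears a hydrogen. C4 is the carbonyl carbon. C1 bears a hydrogen and a methyl group, and it is the one stereocentre as drawn.

Now walk round the ring and count. C1 has its link to C4 cut and takes a double bond to C7, so it keeps four bonds and stops being a stereocentre. C4 has the same link cut and takes a double bond to C2 beside the one to its oxygen, so it ends with two double bonds. C7 keeps its methoxy group, and its double bond now runs to C1. C2 keeps its hydrogen and ends with a double bond to C4 and a single bond to C7.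

What do you hold at the end? An open chain, in which C2, C4 and the oxygen make up a ketene, joined through C2-C7 to the alkene C7-C1. The product as drawn fixes the geometry of that alkene: the methyl group on C1 and the methoxy group on C7 stand trans. No hydrogen moves and neither side has a formal charge, so one neutral molecule becomes its isomer. How high is the barrier to this opening?

Energies are electronic, at B3LYP-D3(BJ)/def2-SVP; the barrier is counted from the minimum at the reactant end of the path; each number in a solvent rests on single points at the gas-phase geometries and is set against the gas phase; 0.5 kcal/mol or less counts as about the same. For this opening of the ring, the calculation finds a barrier of 27.3 kcal/mol in the gas phase. For acetonitrile, the conductor-like model raises the barrier by 2.4 kcal/mol; SMD raises it by 2.7 kcal/mol. For toluene, the conductor-like model raises the barrier by 1.4 kcal/mol; SMD raises it by 1.8 kcal/mol. In the conductor-like model the barrier comes out 1.0 kcal/mol higher in acetonitrile than in toluene. Charges are IAO charges. The labelled atoms are C1, C2, C4 and C7, and at them C4-C1 breaks, C4-C2 and C7-C1 rise to double bonds, and C2-C7 drops to a single bond. The labelled atoms bear 0.18 e more charge, whatever its sign, at the transition state than at the reactant end of the path. In every 100 steps computed alike whose labelled atoms bear over 0.10 e more charge, signs aside, at the transition state, acetonitrile in the conductor-like model lowers the barrier in 64, raises it in 16 and leaves it about the same in 20: this step belongs to the 16 with the higher barrier; in SMD acetonitrile raises this step's barrier.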